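Start with the ring. `F[C:8]1=[CH:9][CH2:6][N:1]=[N:2][C@H:7]1c1ccccc1` has six ring atoms: N1, N2, C7, C8, C9 and C6. N1 and N2 are doubly bonded to each other. N1 carries C6, a plain methylene. N2 carries C7, and C7 holds the phenyl group and one hydrogen. C7 is the one stereocentre. Next to C7 stands C8 with the fluorine. C8 is doubly bonded to C9, and C9 closes the ring back to C6.

Now the bonds. Two break: C6-N1 and C7-N2. The nitrogens leave as `[N:1]#[N:2]`, and N2-N1 rises to a triple bond. C6-C9 rises to a double bond, C8-C7 rises to a double bond, and C9-C8 drops to a single bond. I end up with a diene that has the fluorine on C8.

Where is the fork, then? The list of changing bonds is the same on both paths. They part only in the geometry of the double bond between C7 and C8 in the product. I name them by that alkene. The Z-alkene path is `F[C:8]1=[CH:9][CH2:6][N:1]=[N:2][C@H:7]1c1ccccc1>>F/[C:8]([CH:9]=[CH2:6])=[CH:7]\c1ccccc1.[N:1]#[N:2]`, with the phenyl group and the fluorine on the same side. The E-alkene path is `F[C:8]1=[CH:9][CH2:6][N:1]=[N:2][C@H:7]1c1ccccc1>>F/[C:8]([CH:9]=[CH2:6])=[CH:7]/c1ccccc1.[N:1]#[N:2]`, with the phenyl group on the same side as C9.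

What would one expect from these structures? The forecaster reasoned that the diene would be born in a folded shape. The forecaster expected that a group on C7 on the same side as C9 would be pushed into the inside pocket of that diene. On the E-alkene path that group would be the phenyl ring. It would press against the hydrogens on C6 and would have to twist out of conjugation with the forming double bond. The forecaster mistakenly thought that fluorine would sit inside at small cost on the Z-alkene path, where the inside group is in fact the hydrogen on C7. The phenyl ring there should stay conjugated and should lend its stabilisation to the loosening C7-N2 bond. The forecaster expected that the Z-alkene path would have the lower barrier. It judged that the aryl penalty on the E-alkene side would set the gap between the two paths.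

Barriers are counted from the reactant at its lowest located minimum; unless something else is named they are given in electronic energy, in the gas phase, at ωB97M-V/def2-TZVP//B3LYP-D3(BJ)/def2-SVP. First the direction: the blind forecast that the Z-alkene path would have the lower barrier holds: the barrier in electronic energy above the reactant at its lowest located minimum at ωB97M-V/def2-TZVP//B3LYP-D3(BJ)/def2-SVP in the gas phase on the Z-alkene path, 10.7 kcal/mol, is lower than that on the E-alkene path, 12.9 kcal/mol. The blind forecast of 3.0 kcal/mol for the gap by which the Z-alkene path would lie below the other, both barriers taken in electronic energy above the reactant at its lowest located minimum at ωB97M-V/def2-TZVP//B3LYP-D3(BJ)/def2-SVP in the gas phase, came out 0.8 kcal/mol too large, which counts as a hit. In the calculation the barrier in electronic energy above the reactant at its lowest located minimum at ωB97M-V/def2-TZVP//B3LYP-D3(BJ)/def2-SVP in the gas phase of the E-alkene path lies 2.2 kcal/mol above that of the Z-alkene path, and the Z-alkene path is favoured over the E-alkene path, of the paths computed.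

I turn to the saddle points themselves. By bond order is meant the Wiberg bond order in the IAO basis, by charge the IAO charge, at B3LYP-D3(BJ)/def2-SVP. How far along the way do they stand? The transition state is early in both paths. Setting the two side by side, the two paths are about the same in the share of its change in bond order that C6-N1 has made, the share of its change in bond order that C7-N2 has made, the charge on C6, the charge on C7, the charge on N2 and the charge on N1, all at the transition state.

Next I look at the whole step, from ring to separate products. The reaction energy in electronic energy between the separate, relaxed molecules of the two sides at ωB97M-V/def2-TZVP//B3LYP-D3(BJ)/def2-SVP in the gas phase on the Z-alkene path, -42.0 kcal/mol, is lower than that on the E-alkene path, -40.0 kcal/mol.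

One more pair of barriers goes down, and then I stop. The barrier in electronic energy above the reactant at its lowest located minimum at B3LYP-D3(BJ)/def2-SVP in the gas phase on the Z-alkene path, 6.7 kcal/mol, is lower than that on the E-alkene path, 8.2 kcal/mol.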